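How far along its path does the saddle point of the step `C[N+:7](=[CH2:9])[N-:3]C(=O)c1ccccc1.[CH:5]#[CH:1]>>C[N:7]1[CH2:9][CH:5]=[CH:1][N:3]1C(=O)c1ccccc1` lie, how does that go with the reaction energy, and does this step stand with its class?

Two bonds have to be made, C9-C5 and N3-C1, and two bonds stay in place at a reduced order: C9-N7 drops to a single bond and C5-C1 drops to a double bond. The step drawn here, read from left to right, is a 1,3-dipolar cycloaddition of an azomethine imine to an alkyne.

The azomethine imine is `[CH2:9]=[N+:7](C)[N-:3]C(=O)c1ccccc1`, and its reacting part is a chain of three atoms, C9, N7 and N3. C9 is a methylene end with two hydrogens, doubly bonded to N7. N7 carries the formal positive charge and a methyl group. N3 is singly bonded to N7, and it carries the formal negative charge and a benzoyl group: the carbonyl carbon of that group is bonded to N3, and the phenyl ring is attached to the carbonyl carbon. The alkyne is `[CH:5]#[CH:1]`, ethyne itself: C5 and C1 are joined by a triple bond, each bears one hydrogen, and neither bears any other group. All the substituents of the step thus stand on the azomethine imine, the methyl group on the middle atom N7 and the benzoyl group on the end atom N3, while the other end, C9, bears hydrogens alone.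

The labels fix the pairing of the ends: C9 goes to C5, and N3 goes to C1. The product is `C[N:7]1[CH2:9][CH:5]=[CH:1][N:3]1C(=O)c1ccccc1`, which holds a five-membered ring. That ring runs through N7, C9, C5, C1 and N3, and it closes through the bond between the two nitrogens, which is single on both sides of the arrow. C5 and C1 are now the two carbons of the double bond and keep one hydrogen each. C9 keeps its two hydrogens and stands between N7 and C5. N7 keeps the methyl group, and N3 keeps the benzoyl group. The product holds every atom of the two reactants, and its drawing carries neutral atoms throughout.

Counted from the complex of the two partners, the energies are electronic, at B3LYP-D3(BJ)/def2-SVP in the gas phase; how far a bond has come is measured by the share made of its change in Wiberg bond order from end to end of the path. 11.7 kcal/mol up to the saddle point, -54.0 kcal/mol from end to end of the path. The saddle point has C9-C5 at 2.17 Å (bond order 0.35) and N3-C1 at 2.39 Å (bond order 0.22). 26%: so far, on the mean, the two forming bonds have come at the saddle point; over 57 steps of the class, computed alike, the median is 24%, and the middle eight tenths run from 23% to 26%: this step lies at the upper edge of that span, within a point of its end. Cut in two at their median reaction energy, -58.7 kcal/mol, these steps stand so: the more downhill half has its saddle points at a median of 24%, the other half at 25%: within a point of each other: in this class the two halves do not part; this step is of the less downhill half. Three classes, computed alike and ordered by their median reaction energies, each with that median and, behind it, the median of how far the bonds have come at its saddle points: this step's own class, 57 steps: -58.7 kcal/mol, 24%; 434 steps of the kind a 1,3-dipolar cycloaddition of an azide to an alkene: -21.0 kcal/mol, 35%; 632 steps of the kind an electrocyclic ring opening of a cyclobutenone to a vinylketene: -1.5 kcal/mol, 59%. Within 2 points of the median of this step's class: there lie eight of ten or more of its steps, and so much a next step of the class has to allow for.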